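A: The forecaster thought at once of a ring of six reacting atoms in `C/[CH:8]=[C:3](\O)[CH:1](C)[CH:9]=[CH2:4]`. C4, C9, C1, C3, C8 and H8 make up that ring. H8 sits on C8, C8 is doubly bonded to C3, C3 carries the hydroxyl group and is joined to C1, and C1 leads through C9 to the terminal C4.

B: And the bonds that have to change?

A: C4-H8 forms, H8-C8 breaks and C1-C3 breaks. The molecule falls into `CC#CO` and `C/C=C\C`.

B: What did the forecaster make of the cost?

A: The forecaster reasoned that the migrating hydrogen leaves a doubly bonded carbon, so that a strong bond to hydrogen would have to be given up. It reasoned further that a triple bond would have to be built from a double bond. The forecaster judged the alkyne with a hydroxyl group on it to be a poor product. It thought the hydroxyl and methyl groups could help a little, but it expected that help to fall short of the cost of the alkyne.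

B: So where would the saddle point lie?

A: The forecaster expected a strongly endothermic reaction and hence a late transition state. It expected a barrier above that of ordinary fragmentations of this kind.

B: And the hydrogen itself?

A: The forecaster pictured a nearly symmetric transfer. It expected the forming bond to be somewhat longer than the breaking one, with both stretched beyond their normal lengths.

B: Then to the geometry. Where is H8 at the saddle point?

A: The calculation gives C4-H8 at 1.28 Å and H8-C8 at 1.51 Å and C1-C3 at 2.20 Å at the transition state. For reference, it finds H8-C8 measuring 1.09 Å at the reactant end of the path and C1-C3 measuring 1.52 Å.

B: How do the two bonds to hydrogen compare?

A: H8-C8 at the transition state, 1.51 Å, is longer than C4-H8, 1.28 Å. The forecaster's guess that the forming bond would be the longer of the two does not hold.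

B: I would like bond orders as well. How are they defined?

A: A word on definitions: the bond orders are of Wiberg's kind, in the IAO basis and the charges are IAO charges, at B3LYP-D3(BJ)/def2-SVP. By that count, on average the three forming and breaking bonds stand at 64% of their change in bond order at the transition state. The calculation also gives a synchronicity of 0.98 at the transition state, and along the path the bonds change in one stage.

B: What moves in the imaginary mode?

A: The calculation finds a single imaginary frequency of 919i cm-1. Within it, H8-C8 makes up 57% of the stretching of the three forming and breaking bonds in the imaginary mode, and C4-H8 makes up 38% of the stretching of the three forming and breaking bonds in the imaginary mode.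

B: Does H8 take on charge as it crosses?

A: The calculation gives H8 with a charge of 0.13 e at the reactant end of the path and H8 with a charge of 0.15 e at the transition state.

B: Now the energies. What is the convention?

A: On that, what follows is electronic energy at ωB97M-V/def2-TZVP on geometries from B3LYP-D3(BJ)/def2-SVP in the gas phase wherever nothing else is named, with each barrier counted from the minimum at the reactant end of the path. The climb comes out as a barrier of 81.7 kcal/mol in electronic energy above the minimum at the reactant end of the path at ωB97M-V/def2-TZVP//B3LYP-D3(BJ)/def2-SVP in the gas phase.

B: And the fragments against the starting molecule?

A: The calculation gives a reaction energy of 38.4 kcal/mol in electronic energy between the minima at the two ends of the path at ωB97M-V/def2-TZVP//B3LYP-D3(BJ)/def2-SVP in the gas phase.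

B: Then the verdicts, one at a time. The height?

A: On the height, the blind forecast of 58.0 kcal/mol for the barrier in electronic energy above the minimum at the reactant end of the path at ωB97M-V/def2-TZVP//B3LYP-D3(BJ)/def2-SVP in the gas phase came out 23.7 kcal/mol too low.

B: The position of the saddle point?

A: On the position, the blind forecast that the transition state would be late holds: this is a late transition state.

B: The new bond to hydrogen?

A: For that length, the blind forecast of 1.42 Å for C4-H8 at the transition state came out 0.14 Å too long, which counts as a hit.

B: And the old one?

A: For that one, the forecast of 1.38 Å for H8-C8 came out 0.13 Å too short, which counts as a hit.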